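Look at the step on the board with me: `c1ccnc2c1ccc(n2)/C=C1\[CH:1]=[C:2](c2cc(F)ccc21)[CH2:8].O=S(c1ccccc1)([CH:5]=[CH2:3])=O>>c1cc(F)cc2[C:2]([CH2:8][CH2:3][CH:5]S(=O)(=O)c3ccccc3)=[CH:1]/C(=C\c3ccc4cccnc4n3)c21`. To the forecaster, the substrate was a neutral open-shell species with its unpaired electron on C8. The forecaster reasoned that this electron would spread from C8 through C2 and C1 into the conjugated framework. As drawn, the step is an addition of a carbon radical to an alkene that carries an acceptor group. Now read the labels yourself. C8 is the methylene carbon bonded to C2, C3 is the unsubstituted end of the phenyl vinyl sulfone, and C5 bears the sulfonyl group. C8-C3 is the one bond drawn as forming, and C3-C5 becomes single.

What would such an addition cost? The forecaster judged that the substrate would have to give up its extended delocalization. It expected only modest stabilization from the sulfonyl group in the product radical. The new sigma bond should outweigh the lost pi bond, but the driving force should be much smaller than for a simple alkyl radical. The forecaster reasoned that a stabilized radical would be fairly unreactive, and it thought that this would raise the intrinsic barrier. Polar assistance should help a little, and the forecaster expected the electron-rich system to donate into the sulfone-activated alkene. What about entropy? The forecaster expected a small penalty since the partners would be associated beforehand. It reasoned that loose modes would stiffen at the transition state. And the new bond? The forecaster expected the forming C8-C3 bond to have a length typical of radical additions to alkenes, and it thought the stabilized radical would tighten it slightly.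

Now turn to the calculation. One convention comes before any energy: the scale is gas-phase free energy (1 atm, 298 K, Grimme's treatment of low modes), from the partners' complex. Behind the energies and structures stands OrbMol v2, a neural network potential.

What is the balance of the step? You get a 2.7 kcal/mol reaction energy between the two end minima. At this level the step is uphill in free energy from the complex, so the forecaster's guess of a net driving force does not hold. And how high is the barrier? The calculation lands on a barrier that comes to 23.1 kcal/mol. The blind forecast of 15.0 kcal/mol for the barrier lies 8.1 kcal/mol under the calculated value. One arrangement and conformer of the partners was followed, and a lower one may exist.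

Next, set the geometries side by side, bond by bond. The alkene of the sulfone shows a C3-C5 separation of 1.32 Å at the start of the path, a C3-C5 distance of 1.37 Å in the transition state and a C3-C5 distance of 1.48 Å at the path's product end. What do you see on the substrate? The methylene carbon and its neighbour give C2-C8 measuring 1.34 Å at the path's reactant end, a C2-C8 distance of 1.42 Å in the transition state and a C2-C8 distance of 1.49 Å at the path's product end. Beside that bond you find C2-C1 of length 1.44 Å at the path's reactant end, a C2-C1 distance of 1.37 Å at the transition state and a C2-C1 distance of 1.34 Å at the end of the path.

That leaves the new bond. The product has a C8-C3 distance of 1.55 Å in the path's last minimum, and the saddle point between the two sides has C8-C3 measuring 2.10 Å in the transition state. The forecast of 2.22 Å for C8-C3 is 0.12 Å longer than the calculated value. The potential mimics ωB97M-V with def2-TZVPD.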